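The bonds at stake in `C/[N+:9]([CH2-:3])=[CH:4]/C#N.CC(=O)O[CH:8]=[CH2:7]>>CC(=O)O[C@H:8]1[C@@H:4](C#N)[N:9](C)[CH2:3][CH2:7]1` are two new ones, C4-C8 and C3-C7, and no pair of atoms comes apart anywhere in the step. What gives way is the drawn double bond of each partner: C8-C7 and C4-N9 drop to single bonds.

One partner is an azomethine ylide. N9 bears a methyl group and a formal positive charge, C3 is a methylene end with a formal negative charge, and C4 is double-bonded to N9 and carries the cyano group and one hydrogen. The other partner is vinyl acetate: C8 bears the acetate oxygen and one hydrogen, and C7 is the bare methylene terminus.

The three atoms C3, N9 and C4 make a chain open at both ends, and the two atoms C7 and C8 span the gap between those ends. Each end of the chain meets one end of the alkene, C3 with C7 and C4 with C8. The drawing therefore fixes the connectivity: the carbon with the cyano group becomes the neighbour of the carbon with the acetate oxygen, and the two methylene carbons end up joined to each other. Counting hydrogens on the reacting carbons, C3 and C7 carry two each on both sides of the arrow, and C4 and C8 carry one each, so no hydrogen moves. The acetate group, the cyano group and the methyl group on N9 are spectators as drawn.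

The product is a five-membered ring with the sequence N9, C3, C7, C8, C4 and back to N9. Its nitrogen is neutral and keeps the methyl group, its formal charges are gone, and C4 and C8 are now stereocentres on adjacent ring positions. Both new bonds belong to the same step, and the saddle point of that step has the exo shape. The question is how high that saddle point stands.

No structure was relaxed in a solvent: each number there rests on single points at the gas-phase geometries and is set against the gas phase; energies are electronic, at B3LYP-D3(BJ)/def2-SVP, the barrier counted from the complex of the two partners; 0.5 kcal/mol or less counts as about the same. The calculation finds a barrier of 5.5 kcal/mol in the gas phase. None of the four media moves the barrier by more than 0.5 kcal/mol: acetonitrile up 0.5 in the conductor-like model and up 0.4 in SMD, toluene up 0.3 and 0.0: all four count as about the same as in the gas phase. Charges are IAO charges. The labelled atoms are C3, N9 and C4 of the ylide and C7 and C8 of vinyl acetate, and at them C4-C8 and C3-C7 form and C8-C7 and C4-N9 drop to single bonds. Signs aside, the labelled atoms bear 0.22 e less charge at the transition state than at the reactant end of the path. In every 100 of the 7,221 steps computed alike whose labelled atoms bear over 0.10 e less charge, signs aside, at the transition state, acetonitrile in the conductor-like model lowers the barrier in 31, raises it in 32 and leaves it about the same in 37: this step belongs to the 37 with about the same barrier; in SMD acetonitrile leaves this step's barrier about the same.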